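A: Take `C[N+:3](C)(C)[N-:9][C:2](=[O:4])[c:5]1cccc(C(F)(F)F)c1`. N3 carries three methyl groups and a formal positive charge, and it is bonded to N9, which carries a formal negative charge. N9 sits on the acyl carbon C2. C2 holds the carbonyl oxygen O4 and the ring carbon C5, and that benzene ring bears a trifluoromethyl group.

B: And what has to stand at the other side?

A: The step as drawn is `C[N+:3](C)(C)[N-:9][C:2](=[O:4])[c:5]1cccc(C(F)(F)F)c1>>C[N:3](C)C.FC(F)(F)c1ccc[c:5]([N:9]=[C:2]=[O:4])c1`. As drawn, from left to right, this step is a Curtius-type rearrangement of an N-acyl aminimide, the carbon group passing from the acyl carbon to nitrogen as the tertiary amine leaves. N3 leaves with its three methyl groups as `CN(C)C`, and the chain C5, N9, C2, O4 remains in `O=C=Nc1cccc(C(F)(F)F)c1`.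

B: Which bonds does that touch?

A: Reading the two sides against each other, C5-N9 forms, C5-C2 breaks and N9-N3 breaks. C2-N9 rises to a double bond. The trifluoromethyl group and the rest of the ring stay as drawn.

B: C5 then stands in two of the three forming and breaking bonds, and N9 stands in two as well. What are the numbers counted in?

A: Barriers are counted from the minimum at the reactant end of the path; unless something else is named they are given in electronic energy, in the gas phase, at B3LYP-D3(BJ)/def2-SVP. Also, by bond order is meant the Wiberg bond order in the IAO basis, by charge the IAO charge.

B: Where does the transition state lie?

A: The transition state comes at 43% of the stretch of the path in which the bonds change. The three forming and breaking bonds have made 49% of their change in bond order at the transition state, on average: by that measure (under 40% early, over 60% late) it is central; where it lies on the way, in per cent of the stretch, is another measure.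

B: What do C5, N9 and N3 show at that saddle point?

A: Read C5-N9, C5-C2 and N9-N3 there: 43% into the stretch of the path in which the bonds change, the electronic energy at B3LYP-D3(BJ)/def2-SVP in the gas phase stands at 36.5 kcal/mol above the minimum at the reactant end of the path; C5-N9 is 1.88 Å long (bond order 0.39), C5-C2 is 1.66 Å long (0.60), N9-N3 is 2.17 Å long (0.26). In the calculation, the climb comes out as a 36.5 kcal/mol barrier in electronic energy above the minimum at the reactant end of the path at B3LYP-D3(BJ)/def2-SVP in the gas phase. Beside it stands a 40.1 kcal/mol barrier in electronic energy above the minimum at the reactant end of the path at ωB97M-V/def2-TZVP//B3LYP-D3(BJ)/def2-SVP in the gas phase.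

B: Do the bonds change together or one after the other?

A: Along the path N9-N3 changes before C5-C2, and along the path C5-N9 lags behind N9-N3. Along the path the bonds change in one stage.

B: How does N9-N3 stand against C5-N9 and C5-C2 at the transition state?

A: At the transition state, N9-N3 is further along than C5-N9, and N9-N3 is further along than C5-C2 at the transition state.

B: And at the close of the stretch, what do C5-N9, C5-C2 and N9-N3 show?

A: On the computed path, 100% into the stretch of the path in which the bonds change, the electronic energy at B3LYP-D3(BJ)/def2-SVP in the gas phase stands at 4.1 kcal/mol below the minimum at the reactant end of the path; C5-N9 is 1.42 Å long (bond order 0.96), C5-C2 is 2.12 Å long (0.05), N9-N3 is 2.71 Å long (0.01). The point at 100% of that stretch is not the path's end: its energy stands 23.3 kcal/mol above the minimum at the product end of the path. The calculation gives a -27.4 kcal/mol reaction energy in electronic energy between the minima at the two ends of the path at B3LYP-D3(BJ)/def2-SVP in the gas phase.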